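`O=c1o[cH:5][cH:9][cH:7][c:4]1F.c1coc([C:8]#[CH:1])c1`

Which bonds have to be made and broken among C4, C5, C1 and C8 in `O=c1o[cH:5][cH:9][cH:7][c:4]1F.c1coc([C:8]#[CH:1])c1>>O=C1O[C@H:5]2[CH:9]=[CH:7][C@:4]1(F)[CH:1]=[C:8]2c1ccco1`?

The step drawn here, read from left to right, is a Diels-Alder reaction of a 2-pyrone with an alkyne.

What are the two molecules on the left? The pyrone is a six-membered ring of five carbons and one oxygen, with a carbonyl group on the carbon next to that oxygen. C4, C7, C9 and C5 make up the remaining run of four ring carbons, drawn with double bonds at C4-C7 and C9-C5. C5 is bonded to the ring oxygen, and C4 to the carbonyl carbon. The alkyne is a furan ring carrying a carbon-carbon triple bond, C1-C8, with C8 as the inner alkyne carbon and C1 as the terminal one.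

Which bonds are new? C4-C1 forms and C5-C8 forms, and these two bonds join the molecules. No bond breaks outright in this step.

What becomes of the multiple bonds? C4-C7 drops to a single bond, and C9-C5 drops to a single bond. C7-C9 rises to a double bond. C1-C8 drops to a double bond.

What is the molecule on the right? It is one bicyclic lactone. C4 and C5 are its bridgeheads, linked by three bridges of two atoms each: C1 and C8, C7 and C9, and the carbonyl carbon with the ring oxygen.

What sits at the reacting atoms? C4 bears fluorine, C5 and C1 each bear hydrogen, and C8 bears the furan ring, attached through the ring carbon next to the furan oxygen. On the right, C4 and C5 are drawn as stereocentres.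

The class is one in which two molecules become one; the geometries, the harmonic frequencies and the energies all come from one level, B3LYP-D3(BJ)/def2-SVP in the gas phase; a reaction energy here is the product side's energy less the reactant side's, taken between the separate, relaxed molecules of the two sides. A correction of +3.7 kcal/mol leads from this step's reaction energy of -40.5 kcal/mol in electronic energy to -36.8 kcal/mol with zero-point energy. Zero-point energy is what vibrations hold even at absolute zero; one molecule made from two has more vibrations than the two had together. Across all classes, over 22,029 computed steps in which two molecules become one (none larger than 28 non-hydrogen atoms), +4.5 kcal/mol is the median correction, and from +3.4 kcal/mol to +5.6 kcal/mol lie four in five; where no class is known, add 4.5 kcal/mol to the electronic reaction energy and keep a margin of 1.1 kcal/mol. That margin comes from the classes counted, most of them cycloadditions, and holds less often outside them. Among 389 counted steps of this class the median correction is +4.1 kcal/mol; +3.7 kcal/mol to +4.6 kcal/mol holds four in five; the step told here stands at the lower end of that range. With the class known, add 4.1 kcal/mol to a further step's electronic reaction energy to get the one with zero-point energy, with a margin of 0.5 kcal/mol (how far that range reaches from its median); neither margin says how accurate a reaction energy is at this level: each measures the spread of the correction. For this step the count of molecules alone leads to -36.0 kcal/mol, the calculation to -36.8 kcal/mol: a gap of 0.8 kcal/mol, inside the count's margin of 1.1 kcal/mol. The class's rule yields -40.5 kcal/mol plus 4.1 kcal/mol, that is -36.4 kcal/mol, and leaves 0.4 kcal/mol to the computed -36.8 kcal/mol: inside the class's margin of 0.5 kcal/mol; on this step the class's rule is the closer of the two.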